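`[O-:7]c1nn(nc1C(Nc1cc(cc(c1)C(F)(F)F)C(F)(F)F)=O)C.[CH2:8](C=C)[Br:9]`

The bonds at stake are O7-C8, to be made, and C8-Br9, to be broken, in the reaction `[O-:7]c1nn(nc1C(Nc1cc(cc(c1)C(F)(F)F)C(F)(F)F)=O)C.[CH2:8](C=C)[Br:9]>>Cn1nc(C(=O)Nc2cc(C(F)(F)F)cc(C(F)(F)F)c2)c(n1)[O:7][CH2:8]C=C.[Br-:9]`. The drawing shows a displacement of halide from an alkyl halide by an aryloxide. The substrate has a five-membered ring of three nitrogens and two carbons, with a methyl group on the middle nitrogen and, on one carbon, an amide group whose nitrogen bears a phenyl ring with two trifluoromethyl groups. The other ring carbon bears O7, which has the formal negative charge. In the allyl bromide, C8 is a methylene carbon bonded to Br9 and to the vinyl group. In the product, O7 is bonded to C8, and Br9 stands as the bromide ion with the negative charge. How high is the saddle point between these two sides? Does one number say it, and which energy and which zero does that number take? The first number needs its terms: gas-phase electronic energy is meant, measured from the isolated molecules, if nothing else is said. Behind both geometries and energies stands OrbMol v2, which is a neural network potential. This step carries a 5.1 kcal/mol barrier, in electronic energy, above the separate molecules. What does the step cost once electronic energy gives way to free energy? The treatment of low modes after Grimme gives each vibration an entropy between that of a harmonic oscillator and that of a free rotor, closer to the rotor the softer the vibration, while zero-point energy and enthalpy stay harmonic. The barrier from the separate molecules goes up by 14.2 kcal/mol as free energy (298 K and 1 atm, low modes after Grimme) takes the place of electronic energy. The step then carries a 19.3 kcal/mol barrier, in free energy, above the separated molecules. From where is the barrier counted? The substrate and the allyl bromide offer two zeros, apart and as a pair. The second of these gives a 16.0 kcal/mol barrier, in electronic energy, above the complex of both partners. From the complex of both partners the electronic barrier is 10.9 kcal/mol higher than from the separate molecules. For the same saddle point the calculation also has a 17.1 kcal/mol barrier, in free energy, above the partners' complex. The barrier is that of a single initial conformer. The potential was trained to match ωB97M-V/def2-TZVPD.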